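Let us start with what stands on the board: `C[C:3]([O:5][C@H:2](c1ccccn1)[CH:8]=[CH2:9])=[CH2:7]`. O5 links a two-atom arm and a three-atom arm. On one side C3 carries a methyl group and is doubly bonded to the methylene end C7. On the other side C2 carries the pyridyl ring and a hydrogen, and is joined to C8, which is doubly bonded to the terminal C9. To reach `C[C:3](=[O:5])[CH2:7][CH2:9]/[CH:8]=[CH:2]/c1ccccn1`, C7-C9 forms and O5-C2 breaks. In the drawn structures C3-O5 rises to a double bond, C2-C8 rises to a double bond, C7-C3 drops to a single bond and C8-C9 drops to a single bond. At the transition state the reacting atoms form a ring of six atoms, a chair.

What would one say before any number? The forecaster reasoned that the methyl group on C3 supports the developing carbonyl character and should take something off the barrier of the unsubstituted parent. It reasoned that the pyridyl ring could delocalise the character building up on C2 as its bond to oxygen stretches, which should take off something further. For the reaction energy the forecaster expected the usual gain from trading an alkene and an ether link for a carbonyl and a carbon-carbon single bond. It thought that conjugation of the new alkene with the ring, and the added alkyl group on the ketone, would deepen that gain.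

Now we need an energy, and we must say which one: what follows is electronic energy at ωB97M-V/def2-TZVP on geometries from B3LYP-D3(BJ)/def2-SVP in the gas phase wherever nothing else is named, with each barrier counted from the reactant at its lowest located minimum. For the saddle point we get a 31.2 kcal/mol barrier in electronic energy above the reactant at its lowest located minimum at ωB97M-V/def2-TZVP//B3LYP-D3(BJ)/def2-SVP in the gas phase. On the height of the climb, the blind forecast of 25.5 kcal/mol for the barrier in electronic energy above the reactant at its lowest located minimum at ωB97M-V/def2-TZVP//B3LYP-D3(BJ)/def2-SVP in the gas phase was 5.7 kcal/mol too low. The blind forecast of -23.0 kcal/mol for the reaction energy in electronic energy between the separate, relaxed molecules of the two sides at ωB97M-V/def2-TZVP//B3LYP-D3(BJ)/def2-SVP in the gas phase was 1.3 kcal/mol too low, which counts as a hit.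

That number is only one way to quote this saddle point. We walk through the kinds of energy in turn. Going from electronic energy to electronic energy with zero-point energy at B3LYP-D3(BJ)/def2-SVP in the gas phase lowers the barrier, counted from the reactant at its lowest located minimum, by 1.4 kcal/mol. Next, going from electronic energy to enthalpy at B3LYP-D3(BJ)/def2-SVP in the gas phase lowers the barrier, counted from the reactant at its lowest located minimum, by 1.7 kcal/mol. The free energy of activation is the free energy of the transition state minus that of the starting point, thermal and entropic terms included. With harmonic frequencies the calculation has a 30.7 kcal/mol barrier in free energy (harmonic, 1 atm) above the reactant at its lowest located minimum at ωB97M-V/def2-TZVP//B3LYP-D3(BJ)/def2-SVP in the gas phase. Treating the low modes separately, we write down a 30.2 kcal/mol barrier in free energy (low modes after Grimme, 1 atm) above the reactant at its lowest located minimum at ωB97M-V/def2-TZVP//B3LYP-D3(BJ)/def2-SVP in the gas phase. With the other standard state the entry is a 30.2 kcal/mol barrier in free energy (low modes after Grimme, 1 M) above the reactant at its lowest located minimum at ωB97M-V/def2-TZVP//B3LYP-D3(BJ)/def2-SVP in the gas phase.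

The remaining question is where we start counting. Following the path back from the saddle point, we land in a minimum of its own, and from there we find a 26.8 kcal/mol barrier in electronic energy above the minimum at the reactant end of the path at ωB97M-V/def2-TZVP//B3LYP-D3(BJ)/def2-SVP in the gas phase.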